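The groups at the reacting atoms can be read directly from the drawing of this case: `COC(=O)[c:5]1c(=O)o[cH:7][cH:1][cH:6]1.C/[CH:2]=[CH:3]/Br>>COC(=O)[C@@:5]12C(=O)O[C@@H:7]([CH:1]=[CH:6]1)[C@H:3](Br)[C@H:2]2C`. As drawn, from left to right, this step is a Diels-Alder reaction of a 2-pyrone with an alkene. In the pyrone ring, C5 carries the methyl ester group and is also bonded to the ring carbonyl carbon, which places two carbonyl carbons on this one atom. C7, at the far end of the carbon stretch C5, C6, C1, C7, carries one hydrogen and is bonded to the ring oxygen. C6 and C1 lie between these two ends, and each carries one hydrogen. In the alkene, C2 carries a methyl group and C3 a bromine atom, each with one hydrogen, and the methyl group and the bromine stand trans across the double bond as drawn. Two bonds form. C5-C2 joins the ester-bearing ring carbon to the methyl-bearing alkene carbon, and C7-C3 joins the ring carbon next to oxygen to the bromine-bearing alkene carbon. Within the ring, C5-C6 drops to a single bond, C1-C7 drops to a single bond, and C6-C1 rises to a double bond. In the alkene partner, C2-C3 drops to a single bond. New in the product is a ring of six carbon atoms, bridged across C5 and C7 by the lactone unit. C5 now bears four carbon substituents, C7 is a saturated carbon with the ring oxygen and one hydrogen, C2 is a saturated carbon with the methyl group, and C3 is a saturated carbon with the bromine. Barriers from the separated molecules, in electronic energy, in the gas phase, on geometries optimised at B3LYP-D3(BJ)/def2-SVP. -13.4 kcal/mol: by so much this step's barrier moves from B3LYP/def2-SVP, 30.3 kcal/mol, to B3LYP-D3(BJ)/def2-SVP, 16.9 kcal/mol. Among the 180 steps of its class computed alike the median move is -12.4 kcal/mol; between -13.5 kcal/mol and -11.0 kcal/mol lie eight of ten: this step lies inside that span. In eight of ten or more of these steps the class's median, added to the barrier at B3LYP/def2-SVP, gave the barrier at B3LYP-D3(BJ)/def2-SVP to within 1.4 kcal/mol: on a next step of the class computed alike allow for that much. Left as it stands, this step's 30.3 kcal/mol at B3LYP/def2-SVP lies 13.4 kcal/mol from its barrier at B3LYP-D3(BJ)/def2-SVP; the class's median added gives a sum of 17.9 kcal/mol, 1.0 kcal/mol away: within the allowance. This step is one of the 180 steps counted.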